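Question: for the step `C[C:1](=[O:9])[O:3][CH2:4][CH2:5]c1cccc(Cl)c1>>C[C:1]([OH:9])=[O:3].Clc1cccc([CH:5]=[CH2:4])c1`, which bonds change between which atoms, what stands at the reacting atoms, and where does the barrier of this step lie among the steps of its class in two kinds of calculation?

The step drawn here, read from left to right, is an ester pyrolysis (syn elimination of an acid from a carboxylic or carbonic ester).

The bonds to be made and broken are these: H5-O9 forms, H5-C5 breaks and C4-O3 breaks. Three further bonds change their order: C5-C4 rises to a double bond, O3-C1 rises to a double bond, and C1-O9 drops to a single bond.

The reactant is an acetate ester. C1 bears a methyl group, the doubly bonded O9 and the singly bonded O3. O3 links C1 to a chain of two methylene carbons. C4 is the methylene carbon bonded to O3 and C5. C5 is the second methylene carbon, bonded to C4 and to a benzene ring, and H5 is one of its two hydrogens. The ring carries a chlorine atom meta to C5. The methyl group on C1, the bond from C5 to the ring and the chlorine atom all stay as drawn.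

Through the molecule, the way from O9 to H5 runs over C1, O3, C4 and C5. At the saddle point these six reacting atoms form a ring.

One molecule gives two. In acetic acid, `C[C:1](=[O:3])[OH:9]`, C1 bears the methyl group, the doubly bonded O3 and a hydroxyl group made of O9 and the former H5. In meta-chlorostyrene, `[CH2:4]=[CH:5]c1cccc(Cl)c1`, C4 and C5 are the new vinyl group: C5 bears the ring and one hydrogen, and C4 bears two hydrogens.

Geometries from B3LYP-D3(BJ)/def2-SVP; on them electronic energies in the gas phase, barriers from the reactant at its lowest located minimum.

From B3LYP/def2-SVP to B3LYP-D3(BJ)/def2-SVP this step's barrier goes from 44.1 kcal/mol to 45.8 kcal/mol: by +1.7 kcal/mol.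

That move has a median of -0.2 kcal/mol in its class (95 steps computed alike) and runs from -1.1 kcal/mol to +0.7 kcal/mol in eight of ten: this step lies over the upper end of that span.

The class's median move, -0.2 kcal/mol, is small: what counts on a next step of this class computed alike is the allowance: the barrier at B3LYP/def2-SVP with the median added came within 0.9 kcal/mol of the barrier at B3LYP-D3(BJ)/def2-SVP in eight of ten or more of these steps.

For this step the sum did not come within the allowance: 43.9 kcal/mol, 1.9 kcal/mol from its barrier at B3LYP-D3(BJ)/def2-SVP; taken as it is, the barrier at B3LYP/def2-SVP misses that at B3LYP-D3(BJ)/def2-SVP by 1.7 kcal/mol; this step is itself among the 95 steps counted.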